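Which bonds have to be made and broken in `CC(=O)[C:3]#[N+:5][O-:1].CC(C)(Br)[CH:9]=[O:8]>>CC(=O)[C:3]1=[N:5][O:1][C@H:9](C(C)(C)Br)[O:8]1`? The step drawn here, read from left to right, is a 1,3-dipolar cycloaddition of a nitrile oxide to a carbonyl group. Two bonds form, C3-O8 and O1-C9, and as drawn no bond breaks. What are the two molecules? On the left stands `CC(=O)[C:3]#[N+:5][O-:1]`: C3 carries an acetyl group and is triple-bonded to N5, N5 bears the formal positive charge, and O1, bonded to N5, bears the formal negative charge. Its partner is the aldehyde `CC(C)(Br)[CH:9]=[O:8]`: C9 is double-bonded to O8 and carries one hydrogen and a carbon that holds a bromine atom and two methyl groups. What becomes of the multiple bonds? C3-N5 drops to a double bond, and O8-C9 drops to a single bond. And the formal charges? You find none in `CC(=O)[C:3]1=[N:5][O:1][C@H:9](C(C)(C)Br)[O:8]1`, a five-membered ring of C3, N5, O1, C9 and O8. In that ring, C9 is bonded to both O1 and O8 and is a stereocentre as drawn.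

Every structure stays as optimised in the gas phase; a solvent model changes the energy alone; as its zero a barrier has the separated molecules; the barriers told here are electronic energies, all at B3LYP-D3(BJ)/def2-SVP. The barrier of this step is 7.1 kcal/mol in the gas phase, 10.5 kcal/mol in a conductor-like polarizable continuum model of acetonitrile, a shift of +3.4 kcal/mol with the change of medium. Among the steps counted for the class, 72 in all, the median shift of the barrier is +2.8 kcal/mol; eight of ten lie between +2.3 kcal/mol and +3.5 kcal/mol; this step, itself counted, lies within that span. As for a further step of this class, the estimate of the barrier in the conductor-like model of acetonitrile is the value in the gas phase plus 2.8 kcal/mol, the margin being 0.7 kcal/mol, the span's greatest distance from the median; what the margin covers is the shift's spread among the counted steps, not a model's error. Worked through for this step, 7.1 kcal/mol plus 2.8 kcal/mol equals 9.9 kcal/mol, while the conductor-like model of acetonitrile gives 10.5 kcal/mol, a distance of 0.6 kcal/mol, inside the margin; had nothing been added, 3.4 kcal/mol would lie between the two.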